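A: Take the groups around the reacting atoms in `c1cc([C:8]#[N+:4][CH-:7][C:5](C2CC2)=[O:6])co1>>c1cc(-[c:8]2[o:6][c:5](C3CC3)[cH:7][n:4]2)co1`. C8 carries a furan ring and is drawn with a triple bond to N4, which bears a formal plus charge. C7 bears one hydrogen and a formal minus charge, and it links N4 to C5. C5 carries the cyclopropyl group and is drawn with a double bond to O6.

B: Which atoms have to meet?

A: O6 and C8. C8-O6 is the one bond that forms as drawn, and the chain of C8, N4, C7, C5 and O6 closes on itself. C7-C5 rises to a double bond, C5-O6 drops to a single bond and C8-N4 drops to a double bond. The product carries a new five-membered ring beside the furan ring, and both formal charges are gone.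

A: The step drawn here, read from left to right, is a ring closure of a C-acyl nitrile ylide to an oxazole.

B: Then the questions. How high is the climb from the open reactant to the saddle point, and what does "the barrier" refer to when one saddle point can carry several numbers? Does the number stay put when the level changes on the same geometries? And where does the step end up?

A: Fix the reference point before any energy: here the level is ωB97M-V/def2-TZVP//B3LYP-D3(BJ)/def2-SVP in the gas phase, energies are told in electronic energy and a barrier is measured from the reactant at its lowest located minimum, save where something else is named. The step has a barrier that comes to 1.7 kcal/mol above the reactant at its lowest located minimum, in electronic energy at ωB97M-V/def2-TZVP//B3LYP-D3(BJ)/def2-SVP in the gas phase.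

B: Same saddle point, same minima, other levels?

A: Keeping the structures of the saddle point and of the minima on both sides as B3LYP-D3(BJ)/def2-SVP gave them, the barrier in electronic energy above the reactant at its lowest located minimum in the gas phase is 2.0 kcal/mol at B3LYP-D3(BJ)/def2-SVP, 2.8 kcal/mol at B3LYP/6-31G(d), 1.8 kcal/mol at PBE0-D3(BJ)/def2-SVP, 2.5 kcal/mol at ωB97X-D/def2-SVP and 1.7 kcal/mol at ωB97M-V/def2-TZVP.

B: How does each of those compare with the level that supplied the geometries?

A: Take them one by one. Set against B3LYP-D3(BJ)/def2-SVP, B3LYP/6-31G(d)//B3LYP-D3(BJ)/def2-SVP moves the barrier, counted from the reactant at its lowest located minimum, by 0.8 kcal/mol: the two values count as about the same; both barriers are in electronic energy in the gas phase.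

B: And the next?

A: Set against B3LYP-D3(BJ)/def2-SVP, PBE0-D3(BJ)/def2-SVP//B3LYP-D3(BJ)/def2-SVP moves the barrier, counted from the reactant at its lowest located minimum, by 0.2 kcal/mol: the two values count as about the same; both barriers are in electronic energy in the gas phase.

B: The last of those comparisons?

A: Set against B3LYP-D3(BJ)/def2-SVP, ωB97X-D/def2-SVP//B3LYP-D3(BJ)/def2-SVP moves the barrier, counted from the reactant at its lowest located minimum, by 0.5 kcal/mol: the two values count as about the same; both barriers are in electronic energy in the gas phase.

B: Where does the step lead, once the new ring has closed?

A: The path shows a reaction energy of -46.4 kcal/mol between the minima at the two ends of the path, in electronic energy at ωB97M-V/def2-TZVP//B3LYP-D3(BJ)/def2-SVP in the gas phase. The step has a reaction energy of -38.7 kcal/mol between the minima at the two ends of the path, in electronic energy at B3LYP-D3(BJ)/def2-SVP in the gas phase.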